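What sits on the reacting atoms can be read off the structures as drawn: `C(C(N(c1[c:2]ccnc1N)C[CH:9]=[CH2:5])=O)CCCSc1nc(cc([nH]1)=O)-c1ccccc1>>c1c(-c2nc(SCCCCC(=O)N3C[C@@H:9]([c:2]4c3c(ncc4)N)[CH2:5])[nH]c(c2)=O)cccc1`. C2 is the radical carbon of a pyridine ring. One of its ring neighbours bears the amide nitrogen, and the next ring carbon carries an amino group. The amide nitrogen also holds the allyl group, in which a methylene links the nitrogen to C9, the inner alkene carbon, while C5 is the terminal methylene end. The acyl side of the amide holds a chain that runs through a sulfur atom to a pyrimidinone ring bearing a phenyl group.

The reaction is a five-membered ring closure by an aryl radical onto an allyl group. C9-C2 forms, and C5-C9 falls to a single bond. The product carries its radical centre on C5.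

How far apart do C9 and C2 stand at the transition state, and how does C5-C9 there compare with the same bond on either side? The saddle point shows C9-C2 of length 2.28 Å in the transition structure and C5-C9 at 1.35 Å at the transition state. For comparison, the allyl double bond appears as C5-C9 at 1.32 Å in the path's first minimum. The two bonds in question come out as C9-C2 at 1.52 Å at the path's product end and C5-C9 at 1.49 Å at the product end.

These are lengths alone. What is the barrier, and where does the step finish in energy? For the energies, gas-phase electronic energy is meant, measured from the minimum at the start of the path. The origin of energies and coordinates is OrbMol v2 (a neural network potential). The ring closure has a barrier of 6.8 kcal/mol. The step comes out with a -29.4 kcal/mol reaction energy between the two end minima. A single initial conformer underlies the barrier. The potential was fitted to ωB97M-V/def2-TZVPD.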